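Which carbon moves when the four-membered ring of `C[N:8]1N=[C:6](N)[C:1]1(C)[C-:7]=[NH2+:2]` opens out into the five-membered ring of `C[n:8]1n[c:6](N)[c:7]([NH2:2])[c:1]1C`, and what does that move cost?

Start from the drawing. The reactant ring has four members: N8, the unlabelled nitrogen next to it, C6 and C1. C1 is the quaternary corner. It holds a methyl group, both ring neighbours N8 and C6, and the exocyclic carbon C7. C7 carries the formal negative charge and is double-bonded to N2, which carries the formal positive charge. C6 has an amino group and a double bond to the ring nitrogen.

In the product C7 sits inside the ring, between C6 and C1, and N2 has become a plain amino group on it. So C6-C7 forms and C6-C1 breaks. C6 slides from C1 over to the neighbouring C7, and C1, C6 and C7 make up a three-membered ring at the saddle point. The whole labelled change is `C[N:8]1N=[C:6](N)[C:1]1(C)[C-:7]=[NH2+:2]>>C[n:8]1n[c:6](N)[c:7]([NH2:2])[c:1]1C`.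

Open questions for myself: how stretched is the old bond at the top, how close is the new one, and does one of them run in front of the other?

Geometry at the top: the calculation gives C6-C7 at 1.83 Å and C6-C1 at 1.71 Å at the transition state. For reference, the old bond starts from a C6-C1 distance of 1.51 Å at the reactant end of the path, and the new one ends at a C6-C7 distance of 1.43 Å at the product end of the path.

How far has each come in bonding terms? Convention note: charges are IAO charges and bond orders are Wiberg bond orders in the IAO basis, at B3LYP-D3(BJ)/def2-SVP. On that scale the calculation gives a bond order of 0.46 for C6-C7 at the transition state and a bond order of 0.58 for C6-C1. As for the timing, along the path C6-C1 and C6-C7 change together, and the path runs in one stage. As for where the saddle point lies, the two forming and breaking bonds have made 38% of their change in bond order on average at the transition state, and this is an early transition state.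

Does C6 change in charge while it migrates? The calculation puts 0.18 e on C6 at the reactant end of the path and 0.25 e on C6 at the transition state.

Now the energies. Convention again: energies are given in electronic energy at ωB97M-V/def2-TZVP//B3LYP-D3(BJ)/def2-SVP in the gas phase, unless something else is named, and a barrier is counted from the minimum at the reactant end of the path. For the climb the calculation gives a barrier of 20.9 kcal/mol in electronic energy above the minimum at the reactant end of the path at ωB97M-V/def2-TZVP//B3LYP-D3(BJ)/def2-SVP in the gas phase. Where does the step end? The calculation gives a reaction energy of -76.7 kcal/mol in electronic energy between the minima at the two ends of the path at ωB97M-V/def2-TZVP//B3LYP-D3(BJ)/def2-SVP in the gas phase.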